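Which bonds have to be made and broken when `C/[CH:1]=[N+:8](/C)[O-:9].N#CC[N:7]=[CH2:3]>>C[C@@H:1]1[N:8](C)[O:9][CH2:3][N:7]1CC#N` is read from left to right?

The step drawn here, read from left to right, is a 1,3-dipolar cycloaddition of a nitrone to an imine. C1-N7 forms and O9-C3 forms. No atom leaves its partner: C1-N8 drops to a single bond, and N7-C3 drops to a single bond. The nitrone on the left has C1 doubly bonded to N8, and C1 carries a methyl group and one hydrogen. N8 carries a methyl group and O9, with a formal positive charge on N8 and a formal negative charge on O9. The imine on the right has a methylene end, C3, doubly bonded to N7, and N7 carries the cyanomethyl group. In the product both formal charges are gone. C1, N8, O9, C3 and N7 make up a five-membered ring, in which C3 is a methylene between O9 and N7, and C1 is drawn with one configuration. The transition state is endo: the cyanomethyl group on N7 points to the side of N8.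

Each barrier stands above the separated molecules; nothing was optimised in a solvent model: the gas-phase geometries are kept, and the energy in such a model is computed on them as they are; every barrier here is an electronic energy at B3LYP-D3(BJ)/def2-SVP. The barrier of this step is 3.6 kcal/mol in the gas phase, 6.6 kcal/mol in a conductor-like polarizable continuum model of toluene: a change of +3.0 kcal/mol. Looking at all 63 counted steps of this class, the median of the shifts is +1.9 kcal/mol, and +1.2 kcal/mol to +2.5 kcal/mol is the span of eight in ten; this step belongs to those counted and lies above that span. Should a further step of the class come up, the class's rule gives that step's barrier in the conductor-like model of toluene as the one in the gas phase plus 1.9 kcal/mol, the margin being 0.7 kcal/mol, the span's greatest distance from the median; the margin is on the shift alone, not on how true the continuum model is. With this step's own numbers the rule reads 3.6 kcal/mol plus 1.9 kcal/mol, or 5.5 kcal/mol; in the conductor-like model of toluene the calculation finds 6.6 kcal/mol; the two lie 1.1 kcal/mol apart, outside the margin; without the 1.9 kcal/mol of the rule the gap is 3.0 kcal/mol.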